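What has to be made and broken in `[CH2:4]=[CH:8][CH:7]=[CH2:3].CC(=O)OC[CH:9]=[O:6]>>CC(=O)OC[C@H:9]1[CH2:4][CH:8]=[CH:7][CH2:3][O:6]1`? C4-C9 forms, and C3-O6 forms. C9-O6 drops to a single bond. C4-C8 drops to a single bond, C7-C3 drops to a single bond, and C8-C7 rises to a double bond. The product `CC(=O)OC[C@H:9]1[CH2:4][CH:8]=[CH:7][CH2:3][O:6]1` carries a six-membered ring of C9, C4, C8, C7, C3 and O6, and the acetoxymethyl group stays on C9.

The step drawn here, read from left to right, is a hetero-Diels-Alder reaction of a diene with a heterodienophile.

Any barrier for this step is a barrier at some level, so the first thing to pin down is where the structures come from. The saddle point, exo with acetoxymethyl as the reference group, has a ring of six reacting atoms. It and the minima on both sides were optimised at B3LYP-D3(BJ)/def2-SVP. Each of the other levels here, PBE0-D3(BJ)/def2-SVP, M06-2X/def2-TZVP and ωB97M-V/def2-TZVP, is a single point on those geometries. Three things remain open. What does each single point do to the barrier? How high is the barrier at each level? And what reaction energy does each level give?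

Here the level is B3LYP-D3(BJ)/def2-SVP in the gas phase, energies are told in electronic energy and a barrier is measured from the separated molecules, save where something else is named.

Take the shifts before any barrier, one level at a time, and begin with the level that shares its basis set with the level of the geometry. With B3LYP-D3(BJ)/def2-SVP as the reference, PBE0-D3(BJ)/def2-SVP//B3LYP-D3(BJ)/def2-SVP gives a barrier, counted from the separated molecules, that is 1.6 kcal/mol lower, in electronic energy in the gas phase.

Now for the two levels with the other basis set, one functional after the other. With B3LYP-D3(BJ)/def2-SVP as the reference, M06-2X/def2-TZVP//B3LYP-D3(BJ)/def2-SVP gives a barrier, counted from the separated molecules, that is 5.5 kcal/mol higher, in electronic energy in the gas phase. For the last of them, with B3LYP-D3(BJ)/def2-SVP as the reference, ωB97M-V/def2-TZVP//B3LYP-D3(BJ)/def2-SVP gives a barrier, counted from the separated molecules, that is 6.0 kcal/mol higher, in electronic energy in the gas phase.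

A shift alone leaves the barrier itself untold, so the actual values have to come next, in the same order. The reference calculation gives a 19.9 kcal/mol barrier above the separated molecules, in electronic energy at B3LYP-D3(BJ)/def2-SVP in the gas phase. The first single point yields an 18.3 kcal/mol barrier above the separated molecules, in electronic energy at PBE0-D3(BJ)/def2-SVP//B3LYP-D3(BJ)/def2-SVP in the gas phase. From the second comes a 25.4 kcal/mol barrier above the separated molecules, in electronic energy at M06-2X/def2-TZVP//B3LYP-D3(BJ)/def2-SVP in the gas phase. The third returns a 25.9 kcal/mol barrier above the separated molecules, in electronic energy at ωB97M-V/def2-TZVP//B3LYP-D3(BJ)/def2-SVP in the gas phase.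

That leaves the two ends of the path. What separates the diene and its partner on the left from the ring on the right? The reference calculation arrives at a reaction energy that comes to -28.8 kcal/mol between the separate, relaxed molecules of the two sides, in electronic energy at B3LYP-D3(BJ)/def2-SVP in the gas phase. The first single point yields a reaction energy that comes to -37.2 kcal/mol between the separate, relaxed molecules of the two sides, in electronic energy at PBE0-D3(BJ)/def2-SVP//B3LYP-D3(BJ)/def2-SVP in the gas phase. From the second comes a reaction energy that comes to -28.5 kcal/mol between the separate, relaxed molecules of the two sides, in electronic energy at M06-2X/def2-TZVP//B3LYP-D3(BJ)/def2-SVP in the gas phase. The third returns a reaction energy that comes to -27.8 kcal/mol between the separate, relaxed molecules of the two sides, in electronic energy at ωB97M-V/def2-TZVP//B3LYP-D3(BJ)/def2-SVP in the gas phase.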